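Which number should I quote as the barrier of this ring closure, when there seem to be so many?

Let us start with the bonds, and read them off `N#C[C:7](=[CH2:1])[CH-:2][N+:8]#[C:3]c1ccncc1>>N#C[C:7]1=[CH:2][N:8]=[C:3](c2ccncc2)[CH2:1]1`. C3-C1 forms, joining the methylene end to the carbon that carries the pyridine ring. C7-C1 drops to a single bond, and C2-C7 rises to a double bond. C3-N8 is drawn triple on the left and double on the right. The reactant carries a formal negative charge on C2 and a formal positive charge on N8, and the product carries neither. The cyano group stays on C7 throughout. The product holds a five-membered ring.

As drawn, from left to right, this step is a 1,5-electrocyclisation of a C-vinyl nitrile ylide.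

Two questions are now open. How high is the saddle point between these two structures? And how far does that height depend on the kind of energy in which it is counted? Each number you have met can be a true one for the same saddle point, provided you say what it counts.

To fix the reference, the level is ωB97M-V/def2-TZVP//B3LYP-D3(BJ)/def2-SVP in the gas phase, the energies are given in electronic energy and a barrier is counted from the reactant at its lowest located minimum, unless something else is named. Bare electronic energy is our starting place, and there the step has a barrier of 9.4 kcal/mol above the reactant at its lowest located minimum, in electronic energy at ωB97M-V/def2-TZVP//B3LYP-D3(BJ)/def2-SVP in the gas phase.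

Molecules vibrate, so the next question is what their vibrations do to that height. With them counted in, the step shows a barrier of 9.2 kcal/mol above the reactant at its lowest located minimum, in electronic energy with zero-point energy at ωB97M-V/def2-TZVP//B3LYP-D3(BJ)/def2-SVP in the gas phase. Enthalpy is the next kind to ask about. Here the calculation arrives at a barrier of 8.6 kcal/mol above the reactant at its lowest located minimum, in enthalpy at ωB97M-V/def2-TZVP//B3LYP-D3(BJ)/def2-SVP in the gas phase.

Then comes free energy, and the place to begin is the treatment of every vibration as harmonic. That treatment yields a barrier of 10.3 kcal/mol above the reactant at its lowest located minimum, in free energy (harmonic, 1 atm) at ωB97M-V/def2-TZVP//B3LYP-D3(BJ)/def2-SVP in the gas phase. The treatment of low modes after Grimme gives each vibration an entropy between that of a harmonic oscillator and that of a free rotor, the softer the vibration the closer to the rotor, while zero-point energy and enthalpy stay harmonic. With that treatment in place, the step has a barrier of 9.9 kcal/mol above the reactant at its lowest located minimum, in free energy (low modes after Grimme, 1 atm) at ωB97M-V/def2-TZVP//B3LYP-D3(BJ)/def2-SVP in the gas phase.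

One further choice remains, the standard state, and we can ask it of both free energies. What does the other standard state give for each? The harmonic treatment brings a barrier of 10.3 kcal/mol above the reactant at its lowest located minimum, in free energy (harmonic, 1 M) at ωB97M-V/def2-TZVP//B3LYP-D3(BJ)/def2-SVP in the gas phase. The treatment after Grimme brings a barrier of 9.9 kcal/mol above the reactant at its lowest located minimum, in free energy (low modes after Grimme, 1 M) at ωB97M-V/def2-TZVP//B3LYP-D3(BJ)/def2-SVP in the gas phase.

Where does the step lead, once it has passed the saddle point? The path has a -54.9 kcal/mol reaction energy between the minima at the two ends of the path, in electronic energy at ωB97M-V/def2-TZVP//B3LYP-D3(BJ)/def2-SVP in the gas phase. It also has a -46.9 kcal/mol reaction energy between the minima at the two ends of the path, in electronic energy at B3LYP-D3(BJ)/def2-SVP in the gas phase.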